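One bond has to be made and one broken in `CC(C)(C)/[CH:5]=[CH:1]/[CH2:9][O:6][C:3](C(F)(F)F)=[NH:4]>>CC(C)(C)[C@@H:5]([CH:1]=[CH2:9])[NH:4][C:3](C(F)(F)F)=[O:6]`: N4-C5 forms, O6-C9 breaks. As drawn, from left to right, this step is a [3,3]-sigmatropic rearrangement of an allylic imidate to an amide (the Overman type). On the left stands `CC(C)(C)/[CH:5]=[CH:1]/[CH2:9][O:6][C:3](=[NH:4])C(F)(F)F`, an open-chain imidate. C5 carries a tert-butyl group and one hydrogen and is joined by a trans double bond to C1, which has one hydrogen. C1 is joined to C9, a methylene carbon, and C9 holds O6. O6 links to C3, which carries a trifluoromethyl group and a double bond to N4, and N4 bears one hydrogen. The chain from N4 to C5 runs through C3, O6, C9 and C1. On the right stands `[CH2:9]=[CH:1][C@@H:5]([NH:4][C:3](=[O:6])C(F)(F)F)C(C)(C)C`, an amide. Its C5 is a stereocentre, drawn as one mirror-image form, with a tert-butyl group, one hydrogen, N4 and C1 around it. C1 and C9 make up a vinyl group on C5, with C9 as a methylene end. N4 bears one hydrogen and links C5 to C3, and C3 holds the trifluoromethyl group and a carbonyl oxygen, O6. C3-O6 rises to a double bond and N4-C3 drops to a single bond. C9-C1 rises to a double bond and C1-C5 drops to a single bond. One set of geometries, optimised at B3LYP-D3(BJ)/def2-SVP, serves both levels; all energies are electronic energies in the gas phase; each reaction energy is taken between the reactant and the product, each at its lowest located minimum. From B3LYP-D3(BJ)/def2-SVP to B3LYP-D3(BJ)/def2-TZVP this step's reaction energy goes from -18.3 kcal/mol to -16.0 kcal/mol; that is a shift of +2.3 kcal/mol. Within the class, over 279 counted steps, the shift has a median of +1.6 kcal/mol, eight of ten from +0.6 kcal/mol to +2.5 kcal/mol; this step, one of those counted, lies inside that span. On a further step of the class, the reaction energy at B3LYP-D3(BJ)/def2-TZVP is estimated as the one at B3LYP-D3(BJ)/def2-SVP plus 1.6 kcal/mol, give or take 1.0 kcal/mol, as far as that span reaches from the median; such a margin covers the move from one level to the other and says nothing of the error left at the second. Applied to this step, the rule turns -18.3 kcal/mol into -16.7 kcal/mol (plus 1.6 kcal/mol); at B3LYP-D3(BJ)/def2-TZVP the calculation gives -16.0 kcal/mol, 0.7 kcal/mol away, inside the margin.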